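What sits on the atoms that are going to react? The diene `COC/[CH:2]=[CH:5]/[CH:4]=[CH2:7]` has a methoxymethyl group on C2, while its other terminus, C7, is a bare methylene end. The aldehyde `C1COC([CH:8]=[O:3])O1` has O3 double-bonded to C8, and C8 carries a ring of five atoms with two oxygens in it.

Which bonds must change? Two bonds form, one from C8 to a diene terminus and one from O3 to the other terminus, and a ring of six atoms closes. C2-C5 and C4-C7 drop to single bonds, C4-C5 gains double-bond character, and C8-O3 drops to a single bond.

Where, then, is the fork? It lies in the pairing of the termini. In the ortho pairing C2-C8 and C7-O3 form, as in `COC/[CH:2]=[CH:5]/[CH:4]=[CH2:7].C1COC([CH:8]=[O:3])O1>>COC[C@H:2]1[CH:5]=[CH:4][CH2:7][O:3][C@@H:8]1C1OCCO1`, and the carbon with the methoxymethyl group stands next to C8 in the new ring. In the meta pairing C7-C8 and C2-O3 form, and O3 stands between C2 and C8. Each pairing comes as endo and as exo. That makes four paths: the exo ortho path to `COC[C@H]1C=CCO[C@@H]1C1OCCO1`, the endo meta path to `COC[C@H]1C=CC[C@@H](C2OCCO2)O1`, the exo meta path to `COC[C@H]1C=CC[C@H](C2OCCO2)O1` and the endo ortho path to `COC[C@H]1C=CCO[C@H]1C1OCCO1`.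

What could be said from the structures alone? The forecaster reasoned that the methoxymethyl group would push the largest frontier-orbital amplitude onto C7. It expected the best orbital match to pair C7 with C8 and O3 with C2. The forecaster argued that the two substituents would stand apart in the meta pairing, and that the ortho pairing would put them on adjacent carbons. The forecaster judged that both meta paths would have barriers below both ortho paths. Within the meta pair the forecaster expected that endo would edge out exo. Within the ortho pair the forecaster expected that endo would bring the two groups against each other, and exo should lie below endo.

The setting, unless another is named: electronic energy, ωB97M-V/def2-TZVP//B3LYP-D3(BJ)/def2-SVP, the gas phase, with a barrier measured from the separated molecules. As to the ranking of the four barriers, the blind forecast that the barriers would rise in the order the endo meta path, the exo meta path, the exo ortho path and the endo ortho path does not hold: in rising order of the barrier in electronic energy above the separated molecules at ωB97M-V/def2-TZVP//B3LYP-D3(BJ)/def2-SVP in the gas phase: the exo meta path, 15.4 kcal/mol, and the endo meta path, 15.6 kcal/mol, about the same; the endo ortho path, 19.6 kcal/mol; the exo ortho path, 21.7 kcal/mol.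

Can the two meta paths be told apart? The barrier in electronic energy above the separated molecules at ωB97M-V/def2-TZVP//B3LYP-D3(BJ)/def2-SVP in the gas phase of the endo meta path and that of the exo meta path lie 0.2 kcal/mol apart, which counts as about the same. The exo meta path and the endo meta path lie too close to name a winner. And the ortho paths, set against the exo meta path? The barrier in electronic energy above the separated molecules at ωB97M-V/def2-TZVP//B3LYP-D3(BJ)/def2-SVP in the gas phase of the endo ortho path lies 4.2 kcal/mol above that of the exo meta path. Beside that, the barrier in electronic energy above the separated molecules at ωB97M-V/def2-TZVP//B3LYP-D3(BJ)/def2-SVP in the gas phase of the exo ortho path lies 6.3 kcal/mol above that of the exo meta path.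

What do the transition states themselves look like? On all four paths the reacting atoms form a ring of six atoms. Asking how far each new bond has come needs a measure, and here the bond orders are of Wiberg's kind, in the IAO basis, at B3LYP-D3(BJ)/def2-SVP.

Take the exo ortho path, where C2-C8 and C7-O3 are the new bonds. C2-C8 has covered 44% of the way to its product bond order at the transition state of the exo ortho path, and C7-O3 has covered 38% of the way to its product bond order. On average the two forming bonds stand at 41% of their change in bond order, and the transition state of the exo ortho path is central.

The endo meta path has C7-C8 and C2-O3 as its new bonds. C7-C8 has covered 49% of the way to its product bond order at the transition state of the endo meta path, and C2-O3 has covered 29% of the way to its product bond order. At the transition state of the endo meta path, C7-C8 is further along than C2-O3. On average the two forming bonds stand at 39% of their change in bond order at the transition state of the endo meta path, and the transition state of the endo meta path is early.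

The exo meta path makes the same two bonds. C7-C8 has covered 47% of the way to its product bond order at the transition state of the exo meta path, and C2-O3 has covered 30% of the way to its product bond order. At the transition state of the exo meta path, C7-C8 is further along than C2-O3. On average the two forming bonds stand at 39% of their change in bond order at the transition state of the exo meta path, and the transition state of the exo meta path is early.

The endo ortho path returns to C2-C8 and C7-O3. C2-C8 has covered 46% of the way to its product bond order at the transition state of the endo ortho path, and C7-O3 has covered 37% of the way to its product bond order. On average the two forming bonds stand at 41% of their change in bond order, and the transition state of the endo ortho path is central.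

Can one number set the four side by side? In rising order of the synchronicity at the transition state: the endo meta path, 0.74, and the exo meta path, 0.78, about the same; the endo ortho path, 0.89, and the exo ortho path, 0.93, about the same.

What of the level used for the geometries? The calculation has an 8.4 kcal/mol barrier in electronic energy above the separated molecules at B3LYP-D3(BJ)/def2-SVP in the gas phase on the exo meta path. Next comes an 8.8 kcal/mol barrier in electronic energy above the separated molecules at B3LYP-D3(BJ)/def2-SVP in the gas phase on the endo meta path. There is also a 12.8 kcal/mol barrier in electronic energy above the separated molecules at B3LYP-D3(BJ)/def2-SVP in the gas phase on the endo ortho path. Beside it stands a 13.6 kcal/mol barrier in electronic energy above the separated molecules at B3LYP-D3(BJ)/def2-SVP in the gas phase on the exo ortho path.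

Now the reaction energies: in rising order of the reaction energy in electronic energy between the separate, relaxed molecules of the two sides at ωB97M-V/def2-TZVP//B3LYP-D3(BJ)/def2-SVP in the gas phase: the endo meta path, -33.7 kcal/mol; the exo ortho path, -31.8 kcal/mol, and the exo meta path, -31.7 kcal/mol, about the same; the endo ortho path, -29.3 kcal/mol. Does the reaction energy go along with the barrier here?

Among the four paths, in three of the four pairs that differ in both, the lower barrier in electronic energy above the separated molecules at ωB97M-V/def2-TZVP//B3LYP-D3(BJ)/def2-SVP in the gas phase goes with the lower reaction energy between the separate, relaxed molecules of the two sides, in the other one with the higher; in one further pair the barrier differs though the reaction energy does not.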